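`CO[CH:6](C)[NH:7][CH:8](C)[CH3:3]`

Note to self, one step, straight from the drawing. C6 carries a methoxy group, a methyl group and H6, and it is joined to N7, the nitrogen of a secondary amine that has its own hydrogen. N7 also joins C8, which carries one hydrogen, a methyl group and the methyl carbon C3. The reaction as drawn: `CO[CH:6](C)[NH:7][CH:8](C)[CH3:3]>>CO[C-:6](C)/[NH+:7]=[CH:8]/C.[CH4:3]`. A carbon-hydrogen bond forms, a carbon-carbon bond breaks, a carbon-hydrogen bond breaks and a carbon-nitrogen single bond becomes a double bond: this step and the other members of its class, steps that start from one molecule, taken from two public data sets and computed anew, share this pattern of bonds. Membership goes by the changing bonds and by which of them share an atom, not by what else the molecule bears; the largest member has 9 non-hydrogen atoms. On the left stands one open-chain molecule with no formal charge; on the right stand two molecules. C6-H6 breaks, C8-C3 breaks, and C3-H6 forms, which joins H6 to the methyl carbon that has parted from C8. H6 makes the fourth hydrogen on C3, and that product is methane. C8-N7 rises to a double bond. The other product bears two formal charges: a positive one on N7, which has its hydrogen, and a negative one on C6, which has the methoxy group and the methyl group, while C8 now bears one hydrogen and one methyl group. At the saddle point the reacting atoms H6, C6, N7, C8 and C3 form a ring of five atoms. B3LYP-D3(BJ)/def2-SVP, gas phase, for energies, geometries and harmonic frequencies alike; in this class one molecule passes through the saddle point, and both barriers count from the minimum at the reactant end of the path. A barrier with zero-point energy is the electronic barrier plus the change in the energy that vibrations retain at absolute zero. With zero-point energy the barrier of this step reads 73.3 kcal/mol, in electronic energy 79.5 kcal/mol: they differ by the correction, -6.2 kcal/mol. Four in five of 38 counted steps of the class show a correction from -6.3 kcal/mol to -3.9 kcal/mol, median -5.7 kcal/mol; this step's correction lies inside that range. With 5.7 kcal/mol taken off, the electronic barrier met the barrier with zero-point energy within 1.8 kcal/mol in at least four of five counted steps; the same serves for a further step of the class. Here: 73.8 kcal/mol with the median correction, 73.3 kcal/mol by the calculation: 0.5 kcal/mol apart, inside the margin.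

How often such an estimate holds was counted on some computed cases of the class; for further cases it may hold less often.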